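Look with me at the two molecules as drawn: `CC(C)[C:8]#[N+:4][O-:1].CCC[C:3]#[N:7]>>CCC[c:3]1[o:1][n:4][c:8](C(C)C)[n:7]1`. On the left, C8 carries an isopropyl group and is triple-bonded to N4. N4 bears the formal positive charge, and next to it sits O1 with the formal negative charge. In the partner, C3 carries a propyl chain and is triple-bonded to N7. What has to happen to these atoms? C8-N7 forms, and O1-C3 forms. The product holds a ring of five atoms, C3, O1, N4, C8 and N7, with the isopropyl group on C8 and the propyl chain on C3.

As drawn, from left to right, this step is a 1,3-dipolar cycloaddition of a nitrile oxide to a cyano group.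

Where do the structures come from? The saddle point and the minima on both sides were optimised at B3LYP-D3(BJ)/def2-SVP in the gas phase, and at that saddle point the reacting atoms form a ring of five atoms. Every other level you meet today is a single point on those structures. So ask two things: how high is the barrier, and how far does its number differ from level to level?

Unless the sentence names something else, read every energy as electronic energy at B3LYP-D3(BJ)/def2-SVP in the gas phase and every barrier as measured from the separated molecules. Your starting point in the calculation is a barrier of 9.6 kcal/mol at B3LYP-D3(BJ)/def2-SVP in the gas phase, in electronic energy, above the separated molecules. For the step as a whole, you have a reaction energy of -55.8 kcal/mol at B3LYP-D3(BJ)/def2-SVP in the gas phase, in electronic energy, between the separate, relaxed molecules of the two sides.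

Now leave the structures untouched and change the level. What does B3LYP/6-31G(d) give you? You get a barrier of 13.2 kcal/mol at B3LYP/6-31G(d)//B3LYP-D3(BJ)/def2-SVP in the gas phase, in electronic energy, above the separated molecules. Beside it stands a reaction energy of -52.2 kcal/mol at B3LYP/6-31G(d)//B3LYP-D3(BJ)/def2-SVP in the gas phase, in electronic energy, between the separate, relaxed molecules of the two sides. From B3LYP-D3(BJ)/def2-SVP to B3LYP/6-31G(d)//B3LYP-D3(BJ)/def2-SVP the barrier, counted from the separated molecules, rises by 3.6 kcal/mol; both barriers are in electronic energy in the gas phase.

Turn to PBE0-D3(BJ)/def2-SVP. Here you read a barrier of 9.7 kcal/mol at PBE0-D3(BJ)/def2-SVP//B3LYP-D3(BJ)/def2-SVP in the gas phase, in electronic energy, above the separated molecules. The step comes with a reaction energy of -63.6 kcal/mol at PBE0-D3(BJ)/def2-SVP//B3LYP-D3(BJ)/def2-SVP in the gas phase, in electronic energy, between the separate, relaxed molecules of the two sides. From B3LYP-D3(BJ)/def2-SVP to PBE0-D3(BJ)/def2-SVP//B3LYP-D3(BJ)/def2-SVP the barrier, counted from the separated molecules, moves by 0.1 kcal/mol: the two values count as about the same; both barriers are in electronic energy in the gas phase.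

And with the other basis set, PBE0-D3(BJ)/def2-TZVP? The calculation arrives at a barrier of 11.7 kcal/mol at PBE0-D3(BJ)/def2-TZVP//B3LYP-D3(BJ)/def2-SVP in the gas phase, in electronic energy, above the separated molecules. For the step you find a reaction energy of -59.5 kcal/mol at PBE0-D3(BJ)/def2-TZVP//B3LYP-D3(BJ)/def2-SVP in the gas phase, in electronic energy, between the separate, relaxed molecules of the two sides. From B3LYP-D3(BJ)/def2-SVP to PBE0-D3(BJ)/def2-TZVP//B3LYP-D3(BJ)/def2-SVP the barrier, counted from the separated molecules, rises by 2.1 kcal/mol; both barriers are in electronic energy in the gas phase.

Two levels remain. Take M06-2X/def2-TZVP, which has a barrier of 15.9 kcal/mol at M06-2X/def2-TZVP//B3LYP-D3(BJ)/def2-SVP in the gas phase, in electronic energy, above the separated molecules. Its figure for the step is a reaction energy of -54.9 kcal/mol at M06-2X/def2-TZVP//B3LYP-D3(BJ)/def2-SVP in the gas phase, in electronic energy, between the separate, relaxed molecules of the two sides. From B3LYP-D3(BJ)/def2-SVP to M06-2X/def2-TZVP//B3LYP-D3(BJ)/def2-SVP the barrier, counted from the separated molecules, rises by 6.3 kcal/mol; both barriers are in electronic energy in the gas phase.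

What about ωB97X-D/def2-TZVP? There you meet a barrier of 15.7 kcal/mol at ωB97X-D/def2-TZVP//B3LYP-D3(BJ)/def2-SVP in the gas phase, in electronic energy, above the separated molecules. The step carries a reaction energy of -56.2 kcal/mol at ωB97X-D/def2-TZVP//B3LYP-D3(BJ)/def2-SVP in the gas phase, in electronic energy, between the separate, relaxed molecules of the two sides. From B3LYP-D3(BJ)/def2-SVP to ωB97X-D/def2-TZVP//B3LYP-D3(BJ)/def2-SVP the barrier, counted from the separated molecules, rises by 6.1 kcal/mol; both barriers are in electronic energy in the gas phase.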